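Student: Here is the reaction, `CC(C)(C)OC(=O)[CH:7]=[N+:8]=[N-:1].c1coc([C:6]#[CH:2])n1>>CC(C)(C)OC(=O)[C@H:7]1[N:8]=[N:1][CH:2]=[C:6]1c1ncco1`. What happens along its path, and how high is its barrier?

Tutor: Start with the bonds. Two bonds have to be made, C7-C6 and N1-C2, and none has to be broken outright: C7-N8 drops to a single bond, and C6-C2 drops to a double bond.

Now read the partners with those labels in hand. C7 is the diazo carbon, and it carries the tert-butyl ester group and one hydrogen. N8 is bonded to C7, and N1 is the terminal nitrogen. N8 bears the formal positive charge and N1 the formal negative charge. In the alkyne, C6 and C2 are joined by a triple bond; C2 carries a hydrogen and C6 carries the oxazole ring. C7 joins C6 and N1 joins C2, so a ring closes, and it holds five atoms: C7, N8, N1, C2 and C6. The product, `CC(C)(C)OC(=O)[C@H:7]1[N:8]=[N:1][CH:2]=[C:6]1c1ncco1`, is drawn with no formal charge, and it has the ester group on C7 and the oxazole ring on C6.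

The step drawn here, read from left to right, is a 1,3-dipolar cycloaddition of a diazo compound to an alkyne. The path runs in one stage.

We need two conventions for the numbers along the way. The setting, unless another is named: electronic energy, B3LYP-D3(BJ)/def2-SVP, the gas phase, with a barrier measured from the complex of the two partners. Also, the charges are IAO charges and the bond orders are of Wiberg's kind, in the IAO basis.

Now we can walk along the path. Where does the transition state lie? 34% of the stretch of the path in which the bonds change lies before the transition state. The atoms to watch are C7 and C6, and N1 and C2: once 34% of the stretch of the path in which the bonds change lies behind, the electronic energy at B3LYP-D3(BJ)/def2-SVP in the gas phase has come to 20.5 kcal/mol above the complex of the two partners; C7-C6 measures 2.26 Å (bond order 0.29), N1-C2 measures 2.17 Å (0.33).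

How high is the barrier, then? The calculation gives a barrier of 20.5 kcal/mol above the complex of the two partners, in electronic energy at B3LYP-D3(BJ)/def2-SVP in the gas phase. Beside it stands a barrier of 22.3 kcal/mol above the complex of the two partners, in electronic energy at ωB97M-V/def2-TZVP//B3LYP-D3(BJ)/def2-SVP in the gas phase.

The arrangement at this transition state has a name too. The reacting atoms form a ring of five atoms, and it is s-trans: the non-reacting carbonyl group on C7 has its oxygen on the side of its bond to C7 away from the double bond C7-N8.

How far have the bond changes come at the transition state? Judged by how far the bond changes have come at the transition state, 29% on average (under 40% early, over 60% late), the transition state is early; the per cent of the stretch says where it lies on the way, which is another measure.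

Turn next to C7-C6 and N1-C2 again: once 97% of the stretch of the path in which the bonds change lies behind, the electronic energy at B3LYP-D3(BJ)/def2-SVP in the gas phase has come to 30.5 kcal/mol below the complex of the two partners; C7-C6 measures 1.56 Å (bond order 0.95), N1-C2 measures 1.51 Å (1.05).

The path goes on beyond the point at 97% of that stretch: the energy there is still 12.1 kcal/mol above the minimum at the product end of the path. The step has a -42.6 kcal/mol reaction energy between the minima at the two ends of the path, in electronic energy at B3LYP-D3(BJ)/def2-SVP in the gas phase.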